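I have one step in front of me: `C1N(C[C@H:3]([O:4][C:2](=[O:5])C)[CH2:7]N2CCC(c3ccccc3)(C2=O)c2ccccc2)CCN(C1)c1ccccc1C(F)(F)F>>C[C:2]([OH:5])=[O:4].c1ccc(cc1)C1(CCN(/[CH:7]=[CH:3]/CN2CCN(c3ccccc3C(F)(F)F)CC2)C1=O)c1ccccc1`. The forecaster pictured a single cyclic step. As drawn, the step is a loss of acetic acid from an acetate. I read the drawing and commit to it. O5-H7 forms. O4-C3 breaks. C7-H7 breaks. C2-O5 becomes single. C2-O4 rises to a double bond. C3-C7 becomes a double bond. C7 keeps the lactam nitrogen, and C3 keeps its methylene arm to the piperazine ring. The acetate group leaves as acetic acid, and the rest is one alkene.

Now I follow the forecaster on the barrier. The forecaster reasoned that cleavage of O4-C3 should run ahead of the proton transfer. It expected cation-like character on C3. The forecaster judged the secondary centre at C3 to be a help. It reasoned that the aminomethyl arm and the lactam nitrogen should each cost a little because both would disfavour positive charge on C3. The forecaster expected the lactam nitrogen to make H7 somewhat more acidic. Its lone pair should also stabilise the product alkene by conjugation. The forecaster concluded that these effects would roughly cancel. That should leave a barrier near that of a simple secondary acetate. The forecaster judged that the number should sit at the high end for such a barrier.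

Now I follow it on the geometry. The forecaster expected O4-C3 to be strongly stretched at the transition state. It reasoned that heterolysis at a secondary carbon would play the leading role. The forecaster expected the hydrogen to stand about central in its transfer. It thought the basic carbonyl oxygen and the somewhat acidic hydrogen on C7 should place it slightly closer to O5.

I turn to the calculation now. The origin of the energies and coordinates is OrbMol v2, a neural network potential. The potential stands in for ωB97M-V in def2-TZVPD. Each electronic energy holds a correction from a small network taught on similar steps at the potential's target DFT level. Gas-phase electronic energy is meant, measured from the starting minimum. How high is this step? The calculation gives a barrier of 47.4 kcal/mol. The blind forecast of 46.0 kcal/mol for the barrier was 1.4 kcal/mol too low. The other number on the energy side is a reaction energy that comes to 6.1 kcal/mol from start to end of the path, the products lying together as one complex. A single initial conformer underlies the barrier.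

Now the bonds, picture by picture. GFN2-xTB gave the Wiberg bond orders. C7-H7 comes up now: the computed structures have C7-H7 at 1.09 Å at the path's start and beside it C7-H7 measuring 1.27 Å in the transition structure. The moving hydrogen's two bonds carry a C7-H7 bond order of 0.50 and an O5-H7 bond order of 0.30. At the acetate carbon C2 I read a C2-O5 bond order of 1.40 and a C2-O4 bond order of 1.48. For the two remaining bonds I have an O4-C3 bond order of 0.28 and a C3-C7 bond order of 1.34.

Two lengths remain for me to check. O4-C3 comes next: the optimised structures have O4-C3 measuring 1.45 Å at the path's reactant end and then O4-C3 measuring 2.08 Å at the transition state. The guess of 2.10 Å for O4-C3 ended up 0.02 Å too long. For O5-H7 I note O5-H7 of length 0.98 Å at the path's end and beside it O5-H7 measuring 1.38 Å in the transition state. The guess of 1.27 Å for O5-H7 came out 0.11 Å too short. The guess that the hydrogen would stand slightly closer to O5 did not hold, as it is closer to C7 in the transition state. Zero-point energy is left out of the electronic energies, while a hydrogen moves in this step.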